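How does the ring `O=[C:9]1[O:3][CH2:7][CH:2]=[CH:4][C@H:1]1C(F)(F)F` come apart into `O=C=O` and `C=C/C=C\C(F)(F)F`, and how close can a reading of the structures alone get to what a calculation finds?

On seeing the structures the forecaster thought of a concerted six-electron cycloreversion, which would be the reverse of an addition of carbon dioxide to a diene.

Let us lay out what the drawing itself offers, since all of that reasoning starts there. The ring has six atoms, and going round it we meet C9, O3, C7, C2, C4 and C1. C9 is the carbonyl carbon, O3 is the ring oxygen, and the trifluoromethyl group stands on C1. Two bonds break, C1-C9 and C7-O3. That frees C9 with its two oxygens as a linear molecule, so O3-C9 rises to a double bond. In the remaining chain of four carbons, C1-C4 and C2-C7 rise to double bonds and C4-C2 drops to a single bond.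

Now follow the forecaster through the two breaking bonds. The forecaster expected the trifluoromethyl group to pull electron density out of C1-C9 and to stabilize partial negative character at C1. That should ease the stretching of this bond. It mistakenly reasoned that delocalization toward the carbonyl would reinforce C7-O3, when in an ester this reinforces O3-C9 instead, and it expected C7-O3 to be the shorter of the two breaking bonds at the transition state. It thought the allylic position of C7 would help this cleavage only in part. The forecaster judged that both bonds would be clearly extended and that the transition state would be central. For the height of the climb, the forecaster reasoned that the linear product and the conjugated diene would supply a strong driving force, so the barrier should lie under that of a plain hydrocarbon ring cycloreversion. It argued that two single bonds stretching at once would still cost energy.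

Now we can turn to the calculation. It locates a transition state with a single imaginary frequency of 610i cm-1, and the path has a single stage.

Take the carbon-carbon bond, where the optimised structures have a C1-C9 distance of 1.54 Å at the reactant end of the path and a C1-C9 distance of 1.86 Å at the transition state. The forecast of 2.25 Å for C1-C9 was 0.39 Å too long.

The carbon-oxygen bond comes next, with a C7-O3 distance of 1.43 Å at the reactant end of the path and a C7-O3 distance of 2.14 Å at the transition state. The forecast of 2.00 Å for C7-O3 was 0.14 Å too short, which counts as a hit. But the guess that C7-O3 would be the shorter breaking bond at the transition state did not hold.

Lengths are one measure and bond orders another, and here by bond order is meant the Wiberg bond order in the IAO basis, by charge the IAO charge. The two breaking bonds stand at C1-C9 with a bond order of 0.54 at the transition state and C7-O3 with a bond order of 0.30. Along the carbon chain the same structure has C1-C4 with a bond order of 1.28 and C2-C7 with a bond order of 1.46, beside C4-C2 with a bond order of 1.46. In the departing fragment we find O3-C9 with a bond order of 1.54.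

Go back now to the vibration that carries the molecule over the top: of the stretching of the two breaking bonds in the imaginary mode, C1-C9 makes up 68%, and of the stretching of the two breaking bonds in the imaginary mode, C7-O3 makes up 32%.

How far has each bond travelled? C1-C9 has made 42% of its change in bond order at the transition state, and C7-O3 has made 68% of its change in bond order. At the transition state, C1-C9 is less advanced than C7-O3. The two breaking bonds have made 55% of their change in bond order on average at the transition state, and the structure has a synchronicity of 0.77 at the transition state.

Where does that place the transition state on the path? The blind forecast that the transition state would be central holds: this is a central transition state.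

That leaves the energies, and one convention is needed for them: barriers are counted from the reactant at its lowest located minimum; unless something else is named they are given in electronic energy with zero-point energy, in the gas phase, at B3LYP-D3(BJ)/def2-SVP. For the step as a whole the calculation arrives at a reaction energy of -2.6 kcal/mol in electronic energy with zero-point energy between the separate, relaxed molecules of the two sides at B3LYP-D3(BJ)/def2-SVP in the gas phase.

The climb itself is a barrier in electronic energy with zero-point energy above the reactant at its lowest located minimum at B3LYP-D3(BJ)/def2-SVP in the gas phase that comes to 43.5 kcal/mol. The blind forecast of 38.0 kcal/mol for the barrier in electronic energy with zero-point energy above the reactant at its lowest located minimum at B3LYP-D3(BJ)/def2-SVP in the gas phase was 5.5 kcal/mol too low.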